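`COC(=O)c1ccc(-c2ccc(-[c:2]3[n:9][s:8][c:7](=O)[o:3]3)o2)cc1`

How wide is the gap between two kinds of calculation for the barrier of this step, and what do I allow for on a next step of its class?

Let us begin with the drawing and with what sits on the reacting atoms. The reactant has a five-membered ring made of two carbons, one nitrogen, one sulfur and one oxygen. C2 carries a furan ring, bonded through a carbon next to the furan oxygen. The furan's other carbon next to its oxygen bears a benzene ring, and at the para position of that benzene ring stands a methyl ester group. C7 carries a carbonyl oxygen outside the ring and is bonded to S8 and O3. O3 links C7 to C2. N9 and S8 bear no substituent: N9 is bonded to C2 and S8, and S8 closes the ring at C7. The whole step reads `COC(=O)c1ccc(-c2ccc(-[c:2]3[n:9][s:8][c:7](=O)[o:3]3)o2)cc1>>COC(=O)c1ccc(-c2ccc([C:2]#[N+:9][S-:8])o2)cc1.O=[C:7]=[O:3]`. As drawn, from left to right, this step is a loss of carbon dioxide from a 1,3,4-oxathiazol-2-one to a nitrile sulfide.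

Two ring bonds break: C2-O3 and S8-C7. The ring opens into two fragments. One fragment is carbon dioxide, `O=[C:7]=[O:3]`, in which C7-O3 rises to a double bond and C7 bears two double bonds to oxygen. The other fragment is `COC(=O)c1ccc(-c2ccc([C:2]#[N+:9][S-:8])o2)cc1`, with an open chain of C2, N9 and S8: C2-N9 rises to a triple bond, N9 has a formal positive charge, and S8, now terminal, has a formal negative charge.

Counted from the reactant at its lowest located minimum: electronic energies, gas phase, geometries from B3LYP-D3(BJ)/def2-SVP throughout. From B3LYP-D3(BJ)/def2-SVP to ωB97M-V/def2-TZVP this step's barrier goes from 35.2 kcal/mol to 43.6 kcal/mol: by +8.4 kcal/mol. That move has a median of +7.5 kcal/mol in its class (97 steps computed alike) and runs from +6.5 kcal/mol to +8.0 kcal/mol in eight of ten: this step lies over the upper end of that span. A next step of this class computed alike: its barrier at B3LYP-D3(BJ)/def2-SVP plus the class's median, give or take 1.0 kcal/mol, is what to expect at ωB97M-V/def2-TZVP: it held in eight of ten or more of these steps. Tried on this step: 42.7 kcal/mol expected, 43.6 kcal/mol found at ωB97M-V/def2-TZVP: off by 0.9 kcal/mol, inside the allowance.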